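`CCOC(=O)[C:4]#[N+:8][S-:3].CC[C:5]#[C:7]C(=O)OC`

Bonds to make: C4-C7 forms and S3-C5 forms, and nothing breaks. C4-N8 and C7-C5 are drawn as triple bonds in the reactants and as ring bonds in the product, so both stay in place at a reduced order. The whole change, with labels on the reacting atoms: `CCOC(=O)[C:4]#[N+:8][S-:3].CC[C:5]#[C:7]C(=O)OC>>CCOC(=O)[c:4]1[n:8][s:3][c:5](CC)[c:7]1C(=O)OC`.

One reactant is `CCOC(=O)[C:4]#[N+:8][S-:3]`, plain form `CCOC(=O)C#[N+][S-]`. Its three reacting atoms stand in a row: C4, N8, S3. N8 carries a formal positive charge and S3 a formal negative charge, and S3 has N8 as its one neighbour. C4 is joined to N8 on one side and to an ethyl ester group on the other, through the carbonyl carbon of that group.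

The other reactant is `CC[C:5]#[C:7]C(=O)OC`, plain form `CCC#CC(=O)OC`. Its two reacting atoms are the carbons of the triple bond, and neither carries a hydrogen. C5 bears an ethyl group. C7 bears a methyl ester group, again through its carbonyl carbon.

The product, `CCOC(=O)c1nsc(CC)c1C(=O)OC`, is an isothiazole, a five-membered ring of three carbons, one nitrogen and one sulfur, with no formal charges left. With labels it is `CCOC(=O)[c:4]1[n:8][s:3][c:5](CC)[c:7]1C(=O)OC`. Going round the ring: C4, N8, S3, C5, C7, and back to C4. The ethyl ester group stays on C4, which is the ring neighbour of N8. The ethyl group stays on C5, the ring neighbour of S3. The methyl ester group stays on C7, between C4 and C5, so the two ester groups end up on adjacent ring carbons.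

This reaction's class has a card, which rests on 39 reactions of our own computing; each is, as drawn, a 1,3-dipolar cycloaddition of a nitrile sulfide to an alkyne, and has a path that joins its two ends; all of them pair a nitrile sulfide with an internal alkyne, and vary in the group on the nitrile sulfide's carbon and in the group on the beta carbon of the alkynoate. Energies are electronic energies at ωB97M-V/def2-TZVP//B3LYP-D3(BJ)/def2-SVP in the gas phase; a barrier counts from the separated molecules. The card's barriers have a median of 5.6 kcal/mol; eight of ten lie between 2.6 kcal/mol and 9.3 kcal/mol. Tried on its own members, each left out in turn, the median of the others misses the calculated barrier by 2.5 kcal/mol on the mean; 44% of these estimates lie within two kcal/mol. This reaction's own estimate, made without it, is 5.9 kcal/mol. Computed for this reaction itself, the barrier is 5.3 kcal/mol. That lies inside the span of the card's middle eight tenths. The estimate missed by 0.6 kcal/mol, too high; that is smaller than the card's mean error of 2.5 kcal/mol. At the saddle point, C4-C7: between 2.30 Å and 2.51 Å in eight of ten of the card's reactions, 2.42 Å by the card's estimate, 2.30 Å in the calculation; S3-C5: between 2.61 Å and 2.88 Å in eight of ten of the card's reactions, 2.70 Å by the card's estimate, 2.73 Å in the calculation. Judged by how far the bond changes have come, the transition state is early.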